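I start with what the forecaster could see. It had the two drawn molecules, the list of bonds that change, the level and the medium. It had no energy, no length and no charge from any calculation.

Let me set the scene myself. The reaction is `C[OH:9].[H]/N=[CH:4]/[CH2:3]O>>O[CH3:3].[H]/N=[CH:4]/[O:9]C`. Partner A is `CO`, which bears H9 and O9, and partner B is `[H]/N=[CH:4]/[CH2:3]O`, which bears C3 and C4. Four bonds change. C4-O9 forms and C3-H9 forms. O9-H9 breaks and C3-C4 breaks. The reacting atoms O9, H9, C3 and C4 close a ring of four atoms at the saddle point. A hydroxymethyl group leaves the imine carbon with a new hydrogen, and a methoxy group takes its place.

Now the forecaster's line of thought. The forecaster reasoned that a small ring would let the orbitals line up poorly. It reasoned that the hydrogen would have to move to a carbon that was at once giving up its neighbour. The forecaster pictured the carbon-carbon bond parting unevenly, with C4 expected to accept the oxygen lone pair and C3 expected to carry negative charge until H9 arrived. It thought that the hydroxyl group on C3 would do nothing much for such a charge, so the leaving fragment should be a poor one. The forecaster concluded that the barrier should lie above those of ordinary proton transfers or additions. For the geometry, the forecaster reasoned that addition and hydrogen transfer would proceed side by side, so the new carbon-oxygen bond should still be long. The breaking bond from oxygen to hydrogen was expected to be stretched somewhat, with the hydrogen between its two partners. The forecaster argued that an alcohol goes in and an alcohol comes out, so the two sides should be close in energy and the saddle point should lie midway.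

I move on to the geometry of the optimised saddle point. I look at the new bond to oxygen, and I find C4-O9 measuring 1.66 Å at the transition state. The forecast of 1.95 Å for C4-O9 was 0.29 Å too long. The hydrogen's old bond comes next, with O9-H9 measuring 1.19 Å. On that stretch, the forecast of 1.25 Å for O9-H9 was 0.06 Å too long, which counts as a hit.

Now I need an energy, and a convention for it: barriers are counted from the separated molecules; unless something else is named they are given in electronic energy, in the gas phase, at ωB97M-V/def2-TZVP//B3LYP-D3(BJ)/def2-SVP. How high is the climb? The computed result is a barrier in electronic energy above the separated molecules at ωB97M-V/def2-TZVP//B3LYP-D3(BJ)/def2-SVP in the gas phase that comes to 84.7 kcal/mol. The blind forecast of 60.0 kcal/mol for the barrier in electronic energy above the separated molecules at ωB97M-V/def2-TZVP//B3LYP-D3(BJ)/def2-SVP in the gas phase was 24.7 kcal/mol too low.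

The remaining question is where the saddle point sits on the path. A definition is needed: by bond order is meant the Wiberg bond order in the IAO basis, by charge the IAO charge, at B3LYP-D3(BJ)/def2-SVP. I commit to one figure for all four bonds: on average the four forming and breaking bonds stand at 47% of their change in bond order at the transition state. As to the position, the blind forecast that the transition state would be central holds: the saddle point is central.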